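Student: How high is the barrier for this addition of methane, and how does the number depend on the level at which it is evaluated?

Tutor: Start with the two structures, `C/[N:9]=[NH+:3]\[C-:4](C)C` and `[CH4:5]`. In the three-atom chain, C4 carries the formal negative charge and two methyl groups. Its neighbour N3 carries the formal positive charge and one hydrogen. N9, joined to N3 by the drawn double bond, carries one methyl group. Methane brings only C5 and its hydrogens, among them H5.

The product is `C[NH:9][NH:3][C:4](C)(C)[CH3:5]`. Reading from one side to the other, C4-C5 forms, N9-H5 forms, and C5-H5 breaks. The methyl group of methane ends on the carbon end of the chain, and H5 ends on the nitrogen end. In the product C4 bears three methyl groups, and both nitrogens bear a hydrogen.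

Now for the energy. What does it cost to bring methane to the saddle point of this step? A convention comes before any value: energies are given in electronic energy at B3LYP-D3(BJ)/def2-SVP in the gas phase, unless something else is named, and a barrier is counted from the separated molecules. That is also the level at which the saddle point and the minima on both sides were optimised; the other levels are single points on those structures.

For the step as located, the calculation finds a barrier in electronic energy above the separated molecules at B3LYP-D3(BJ)/def2-SVP in the gas phase that comes to 37.5 kcal/mol.

What remains when the dispersion term is left out? Then the result is a barrier in electronic energy above the separated molecules at B3LYP/def2-SVP//B3LYP-D3(BJ)/def2-SVP in the gas phase that comes to 42.5 kcal/mol. Seen from the geometry's own level, at B3LYP-D3(BJ)/def2-SVP, in electronic energy, the D3(BJ) dispersion term lowers the barrier, counted from the separated molecules, by 5.0 kcal/mol.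

What does the third level give? Here the saddle point stands at a barrier in electronic energy above the separated molecules at ωB97M-V/def2-TZVP//B3LYP-D3(BJ)/def2-SVP in the gas phase that comes to 38.7 kcal/mol. As for the shift, in electronic energy in the gas phase, the change from B3LYP-D3(BJ)/def2-SVP to ωB97M-V/def2-TZVP//B3LYP-D3(BJ)/def2-SVP raises the barrier, counted from the separated molecules, by 1.1 kcal/mol.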